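Notes to self on a pair of alkyl shifts. Reading off the drawings: the methyl member is `C=[C:8]([C:3](N)=[O:2])[CH:5](C)C>>C=[C:8]=[C:3](N)[O:2][CH:5](C)C` and the hydrogen member is `C=[C:8]([C:3](N)=[O:2])[CH2:5]C>>C=[C:8]=[C:3](N)[O:2][CH2:5]C`. In both reactants C8 is the substituted carbon of a terminal alkene. It carries the amide carbon C3, which bears O2 and the amino group, and it carries the saturated carbon C5. Between reactant and product C5-C8 breaks and C5-O2 forms. The drawn C3-C8 bond rises to a double bond and C3-O2 drops to a single bond. The four reacting atoms make a four-membered ring at the saddle point. The one thing that varies sits directly on C5, the atom that trades one bond for another. In `C=C(C(N)=O)C(C)C` it holds two methyl groups, in `C=C(CC)C(N)=O` one methyl group and an extra hydrogen.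

What would one expect from the structures alone? The forecaster reasoned that C5-C8 would be largely broken while C5-O2 was not well formed. It reasoned that C5 would carry a share of positive charge at the transition state. A second alkyl group on C5 should stabilise that charge by its inductive push, and the forecaster expected this to be the main effect. The forecaster also thought that the isopropyl group would find extra room once it sat on oxygen. Both arguments should favour the methyl member, and the forecaster expected a clear gap between the two barriers.

Convention for the energies: barriers are counted from the reactant as the data set optimised it on its own; unless something else is named they are given in electronic energy, in the gas phase, at B3LYP-D3/TZVP. The energies are the RGD1 data set's own, at B3LYP-D3/TZVP; the set assigned each saddle point to its reaction with a trained classifier and reports no path followed from any of them at a DFT level; bond orders and charges are ours, at B3LYP-D3(BJ)/def2-SVP on the data set's geometries. On which member it is: the blind forecast that the methyl member would have the lower barrier holds: the barrier in electronic energy at B3LYP-D3/TZVP in the gas phase (above the reactant as the data set optimised it on its own) for the methyl member, 95.2 kcal/mol, is lower than that for the hydrogen member, 97.3 kcal/mol. For the difference the calculation gives this result: the barrier in electronic energy at B3LYP-D3/TZVP in the gas phase (above the reactant as the data set optimised it on its own) of the methyl member lies 2.1 kcal/mol below that of the hydrogen member. On the size of the gap: the blind forecast of 6.0 kcal/mol for the gap by which the methyl member would lie below the other, both barriers taken in electronic energy at B3LYP-D3/TZVP in the gas phase (above the reactant as the data set optimised it on its own), came out 3.9 kcal/mol too large.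

Now the two transition states, bond by bond. The group stands on C5, and the bond to ask about next is the breaking one. The calculation gives that C5-C8 at the transition state of the hydrogen member, 2.48 Å, is shorter than that bond at the transition state of the methyl member, 2.56 Å. For how far the bonds have come I need a definition: bond orders are Wiberg bond orders in the IAO basis, at B3LYP-D3(BJ)/def2-SVP on the data set's geometries. Within the methyl member, C5-C8 is further along than C5-O2 at the transition state of the methyl member. Likewise, at the transition state of the hydrogen member, C5-O2 is less advanced than C5-C8. Averaged over both bonds, the mean share of their change in bond order that the two forming and breaking bonds have made at the transition state of the hydrogen member, 51%, and that at the transition state of the methyl member, 52%, are about the same, and the transition state is central in both members. On how evenly the two bonds change, the synchronicity at the transition state of the hydrogen member, 0.76, is larger than that at the transition state of the methyl member, 0.69. For the product side the calculation gives that the reaction energy in electronic energy at B3LYP-D3/TZVP in the gas phase (between the molecules of the two sides, each as the data set optimised it on its own) for the hydrogen member, 49.8 kcal/mol, is higher than that for the methyl member, 46.6 kcal/mol.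

That leaves the forming bond: the calculation gives that C5-O2 at the transition state of the methyl member, 2.14 Å, is longer than that bond at the transition state of the hydrogen member, 2.08 Å. Does the C5-O2 distance at the transition state go along with the barrier in this pair? In this pair the lower barrier in electronic energy at B3LYP-D3/TZVP in the gas phase goes with the longer C5-O2 distance at the transition state.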